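`CC[N+:2](=[CH2:9])[CH-:1][C:10]1=[C:8]([CH3:5])CCC1`

Student: Can you take me through this reaction, from the drawn structures to the energies?

Tutor: The bond H5-C9 has to be made and the bond H5-C5 has to be broken. Here is the step as drawn, with labels on the reacting atoms: `CC[N+:2](=[CH2:9])[CH-:1][C:10]1=[C:8]([CH3:5])CCC1>>CC[N:2]([CH3:9])/[CH:1]=[C:10]1/CCC[C:8]1=[CH2:5]`. The step drawn here, read from left to right, is a [1,6] shift of hydrogen from a methyl group, cis to the dipole on the far carbon of the vinyl group, to the methylene end of a vinyl azomethine ylide, giving an N-methyl-1-aminodiene.

Let us read the left-hand structure atom by atom. N2 carries the formal positive charge and an ethyl group, and it is joined to C9 by a double bond and to C1 by a single bond. C1 is a carbon with one hydrogen, and it carries the formal negative charge. C1 is bonded to C10, a member of a five-membered ring. C10 is joined by a ring double bond to C8, and C8 bears the methyl carbon C5, which holds H5. The atoms that link C5 to C9 run through C8, C10, C1 and N2.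

On the right-hand side, C9 has become a methyl carbon on N2, a nitrogen with no formal charge. On that side C5 is a methylene carbon attached to C8. In the drawing, C5-C8 rises to a double bond, C10-C1 rises to a double bond, C8-C10 drops to a single bond and N2-C9 drops to a single bond.

Now for the path. In the calculation, the path runs in one stage. For the numbers that come, here the level is B3LYP-D3(BJ)/def2-SVP in the gas phase, energies are told in electronic energy and a barrier is measured from the minimum at the reactant end of the path, save where something else is named. Alongside that, the bond orders are of Wiberg's kind, in the IAO basis and the charges are IAO charges.

Take H5, with its distances to C9 and to C5: the point at 27% of the stretch of the path in which the bonds change has an electronic energy at B3LYP-D3(BJ)/def2-SVP in the gas phase of 3.5 kcal/mol above the minimum at the reactant end of the path, with 1.75 Å for H5-C9 (bond order 0.17), 1.16 Å for H5-C5 (0.77).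

Where does the transition state lie? The transition state lies at 44% of the stretch of the path in which the bonds change.

How high does the transition state stand? The calculation finds a barrier of 5.3 kcal/mol above the minimum at the reactant end of the path, in electronic energy at B3LYP-D3(BJ)/def2-SVP in the gas phase. Beside it stands a barrier of 8.4 kcal/mol above the minimum at the reactant end of the path, in electronic energy at ωB97M-V/def2-TZVP//B3LYP-D3(BJ)/def2-SVP in the gas phase.

How far have the two bonds changed at the transition state? The two forming and breaking bonds have made 37% of their change in bond order at the transition state, on average: by that measure (under 40% early, over 60% late) it is early; where it lies on the way, in per cent of the stretch, is another measure.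

Turn to C9 and C5 again, the two carbons that share H5: the point at 75% of the stretch of the path in which the bonds change has an electronic energy at B3LYP-D3(BJ)/def2-SVP in the gas phase of 8.4 kcal/mol below the minimum at the reactant end of the path, with 1.12 Å for H5-C9 (bond order 0.82), 1.75 Å for H5-C5 (0.12). The point at 75% of that stretch is not the path's end: its energy stands 10.5 kcal/mol above the minimum at the product end of the path. The step has a reaction energy that comes to -18.9 kcal/mol between the minima at the two ends of the path, in electronic energy at B3LYP-D3(BJ)/def2-SVP in the gas phase.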